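In `CO/[CH:5]=[CH:3]/[CH:2]=[CH2:4].O=C[C:1](F)=[CH2:8]>>CO[C@@H:5]1[CH:3]=[CH:2][CH2:4][CH2:8][C@:1]1(F)C=O`, a methoxy group sits on C5, at one end of the diene chain, and C4 at the other end carries only hydrogen. On the other molecule, C1 bears a fluorine atom and a formyl group, and C8 is a methylene end. As drawn, from left to right, this step is a Diels-Alder reaction. The new bonds are C4-C8 and C5-C1, and a six-membered ring closes. C2-C3 rises to a double bond, while C3-C5, C4-C2 and C8-C1 each drop to a single bond. At the transition state the reacting atoms form a ring of six atoms; its shape is endo, with formyl as the reference group, and s-cis.

How high is the barrier of this step? From which point is it counted, and how does the number respond to that point and to the level of theory? For a starting value, unless the sentence names something else, read every energy as electronic energy at ωB97M-V/def2-TZVP on geometries from B3LYP-D3(BJ)/def2-SVP in the gas phase and every barrier as measured from the separated molecules. This step meets a barrier that comes to 15.9 kcal/mol in electronic energy above the separated molecules at ωB97M-V/def2-TZVP//B3LYP-D3(BJ)/def2-SVP in the gas phase.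

Another zero is available: the two partners form a complex, and that complex is the minimum at the reactant end of the path. The same saddle point carries a barrier that comes to 18.4 kcal/mol in electronic energy above the complex of the two partners at ωB97M-V/def2-TZVP//B3LYP-D3(BJ)/def2-SVP in the gas phase. The geometries themselves come from a different level, and the gap between the two zeros can be read there as well. There, counted from the complex of the two partners the barrier in electronic energy at B3LYP-D3(BJ)/def2-SVP in the gas phase is 4.8 kcal/mol higher than counted from the separated molecules. Keep basis-set superposition in mind: with a double-zeta basis, partners that sit close use each other's basis functions, so the complex and the saddle point both come out a few kcal/mol too low relative to the separated molecules.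

How does the barrier respond when the structures stay fixed and the level of theory changes? One set of structures, the saddle point and the minima on both sides as optimised at B3LYP-D3(BJ)/def2-SVP, gives a barrier in electronic energy above the separated molecules in the gas phase of 7.1 kcal/mol at B3LYP-D3(BJ)/def2-SVP, 14.4 kcal/mol at M06-2X/def2-TZVP, 15.3 kcal/mol at ωB97X-D/def2-TZVP and 15.9 kcal/mol at ωB97M-V/def2-TZVP. The level that supplied the structures serves as the reference for the others. Going from B3LYP-D3(BJ)/def2-SVP to M06-2X/def2-TZVP//B3LYP-D3(BJ)/def2-SVP, in electronic energy in the gas phase, raises the barrier, counted from the separated molecules, by 7.3 kcal/mol. In the same comparison, going from B3LYP-D3(BJ)/def2-SVP to ωB97X-D/def2-TZVP//B3LYP-D3(BJ)/def2-SVP, in electronic energy in the gas phase, raises the barrier, counted from the separated molecules, by 8.2 kcal/mol.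

Where does the step lead? It ends in `CO[C@@H]1C=CCC[C@]1(F)C=O`, with the new ring closed. The step has a reaction energy of -34.4 kcal/mol in electronic energy between the minima at the two ends of the path at B3LYP-D3(BJ)/def2-SVP in the gas phase. The path has a reaction energy of -39.4 kcal/mol in electronic energy between the minima at the two ends of the path at ωB97M-V/def2-TZVP//B3LYP-D3(BJ)/def2-SVP in the gas phase.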